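Question: how does `CNC(=O)[C@H](C)C=O` split into `CC=C=O` and `CNC=O`, where on the path does the transition state lie, and how high is the barrier?

Start from the structures as drawn, `C[NH:5][C:7](=[O:2])[C@H:8](C)[CH:9]=O>>C[CH:8]=[C:7]=[O:2].C[NH:5][CH:9]=O`. N5 carries a methyl group and a hydrogen and is bonded to the carbonyl carbon C7, whose oxygen is O2. C7 is bonded to C8, which carries a methyl group, a hydrogen and the aldehyde carbon C9. In the products N5 sits on C9, and C8, C7 and O2 make up the ketene. Three bonds must therefore change as drawn. N5-C9 forms. C8-C9 breaks. N5-C7 breaks. The C8-C7 bond, single in the reactant, rises to a double bond in the ketene. The reacting atoms N5, C7, C8 and C9 make a ring of four atoms at the transition state.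

What would one expect from the structures alone? The forecaster reasoned that N5 with its lone pair should attack C9, the carbon it judged the best target in the molecule. It thought that breaking the two old bonds would pay only once the new bond is largely made, so N5-C9 was expected to change before C8-C9. The forecaster pictured a single saddle that would join two distinct stages of motion, with no intermediate expected between them. The forecaster argued that giving up the amide bond, imposing a four-membered ring and ending in a ketene should make the step costly and uphill. From that uphill course the forecaster inferred that the transition state would be late.

Now follow the path from the reactant end. Two conventions come in here: barriers are counted from the minimum at the reactant end of the path; unless something else is named they are given in electronic energy, in the gas phase, at B3LYP-D3(BJ)/def2-SVP, and the bond orders are of Wiberg's kind, in the IAO basis and the charges are IAO charges. The place to look at is the gap between N5 and C9, next to the two old bonds of the ring: at 25% of the stretch of the path in which the bonds change the electronic energy at B3LYP-D3(BJ)/def2-SVP in the gas phase is 40.4 kcal/mol above the minimum at the reactant end of the path, with N5-C9 at 1.93 Å (bond order 0.31), C8-C9 at 1.72 Å (0.80), N5-C7 at 1.44 Å (0.98).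

Next comes the top of the path. The calculation gives a 56.3 kcal/mol barrier in electronic energy above the minimum at the reactant end of the path at B3LYP-D3(BJ)/def2-SVP in the gas phase. With the second method on the same geometry it gives a 57.9 kcal/mol barrier in electronic energy above the minimum at the reactant end of the path at ωB97M-V/def2-TZVP//B3LYP-D3(BJ)/def2-SVP in the gas phase. On the height: the blind forecast of 46.0 kcal/mol for the barrier in electronic energy above the minimum at the reactant end of the path at B3LYP-D3(BJ)/def2-SVP in the gas phase came out 10.3 kcal/mol too low.

Where does the saddle lie? The calculation finds that the transition state comes at 46% of the stretch of the path in which the bonds change. On its position: the blind forecast that the transition state would be late does not hold: judged by how far the bond changes have come, the transition state is central.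

How do the bonds at C9 share out the change? According to the calculation, N5-C9 reaches half of its change at 41% of the stretch of the path in which the bonds change, and C8-C9 reaches half of its change at 42% of that stretch. At the saddle itself, at the transition state, C8-C9 and N5-C9 are about equally far along. On the sequence: the blind forecast that N5-C9 would change before C8-C9 along the path does not hold: along the path N5-C9 and C8-C9 change together. For the third bond the calculation gives that N5-C7 reaches half of its change at 60% of the stretch of the path in which the bonds change. On the shape of the path: the blind forecast that the path would run in two stages does not hold: the path has a single stage.

What remains is the product end, where the thing to look at is the distance between the two fragments across the former ring: at 100% of the stretch of the path in which the bonds change the electronic energy at B3LYP-D3(BJ)/def2-SVP in the gas phase is 35.0 kcal/mol above the minimum at the reactant end of the path, with N5-C9 at 1.38 Å (bond order 1.14), C8-C9 at 2.99 Å (0.01), N5-C7 at 2.39 Å (0.09).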